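`CCO[B:8](OCC)[C@@H:4]1[CH:5]=[CH:6][CH:2]=[CH:1]1`

The boron atom B8 carries two ethoxy groups and sits on C4, the one saturated carbon of a five-membered ring. C4 also bears a hydrogen and has C5 and C1 as its ring neighbours, while C5-C6 and C2-C1 are drawn as double bonds, linked through C6-C2. The step as drawn is `CCO[B:8](OCC)[C@@H:4]1[CH:5]=[CH:6][CH:2]=[CH:1]1>>CCO[B:8](OCC)[C@H:5]1[CH:4]=[CH:1][CH:2]=[CH:6]1`. B8-C5 forms and B8-C4 breaks. C4-C1 and C6-C2 each rise to a double bond, while C5-C6 and C2-C1 each drop to a single bond. The step drawn here, read from left to right, is a [1,5]-sigmatropic shift of a boryl group around a cyclopentadiene ring. The molecules on the two sides of this step are the same, though atoms have changed places: the step is degenerate.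

From the structures the forecaster reasoned that reactant and product were one compound apart from the labelling of atoms, so that no reaction energy should remain. The forecaster pictured boron bridging C4 and C5 at the saddle point, with the ring carbons sharing a delocalized system. It reasoned that the empty p orbital on boron would accept electron density from the ring, and that this would strongly stabilize the saddle point. The forecaster thought that boryl groups should thereby be among the fastest groups to migrate on such rings. It argued that the ethoxy groups would donate lone-pair density into the same orbital, and that this competition should raise the barrier. The forecaster concluded that enough Lewis acidity should remain for the ring's donation to keep its effect.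

How high does the saddle point stand? Barriers are counted from the reactant at its lowest located minimum; unless something else is named they are given in electronic energy, in the gas phase, at ωB97M-V/def2-TZVP//B3LYP-D3(BJ)/def2-SVP. On this convention the calculation gives a barrier in electronic energy above the reactant at its lowest located minimum at ωB97M-V/def2-TZVP//B3LYP-D3(BJ)/def2-SVP in the gas phase that comes to 15.7 kcal/mol. The blind forecast of 12.0 kcal/mol for the barrier in electronic energy above the reactant at its lowest located minimum at ωB97M-V/def2-TZVP//B3LYP-D3(BJ)/def2-SVP in the gas phase was 3.7 kcal/mol too low.

The same saddle point can be quoted in other kinds of energy. With zero-point energy included, the calculation yields a barrier in electronic energy with zero-point energy above the reactant at its lowest located minimum at ωB97M-V/def2-TZVP//B3LYP-D3(BJ)/def2-SVP in the gas phase that comes to 14.7 kcal/mol. Enthalpy brings a barrier in enthalpy above the reactant at its lowest located minimum at ωB97M-V/def2-TZVP//B3LYP-D3(BJ)/def2-SVP in the gas phase that comes to 14.5 kcal/mol. The harmonic treatment of free energy leads to a barrier in free energy (harmonic, 1 atm) above the reactant at its lowest located minimum at ωB97M-V/def2-TZVP//B3LYP-D3(BJ)/def2-SVP in the gas phase that comes to 15.2 kcal/mol.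

The treatment of low modes after Grimme gives each vibration an entropy between that of a harmonic oscillator and that of a free rotor, the softer vibrations lying closer to the rotor, while zero-point energy and enthalpy stay harmonic. That treatment yields a barrier in free energy (low modes after Grimme, 1 atm) above the reactant at its lowest located minimum at ωB97M-V/def2-TZVP//B3LYP-D3(BJ)/def2-SVP in the gas phase that comes to 15.2 kcal/mol. The standard state enters next, with a barrier in free energy (harmonic, 1 M) above the reactant at its lowest located minimum at ωB97M-V/def2-TZVP//B3LYP-D3(BJ)/def2-SVP in the gas phase that comes to 15.2 kcal/mol and a barrier in free energy (low modes after Grimme, 1 M) above the reactant at its lowest located minimum at ωB97M-V/def2-TZVP//B3LYP-D3(BJ)/def2-SVP in the gas phase that comes to 15.2 kcal/mol.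

The level of theory is the remaining variable here. Keeping the structures of the saddle point and of the minima on both sides as B3LYP-D3(BJ)/def2-SVP gave them, the barrier in electronic energy above the reactant at its lowest located minimum in the gas phase is 15.9 kcal/mol at B3LYP-D3(BJ)/def2-SVP, 16.4 kcal/mol at B3LYP/6-31G(d), 16.6 kcal/mol at B3LYP-D3(BJ)/6-31G(d) and 15.7 kcal/mol at ωB97M-V/def2-TZVP. Set against B3LYP-D3(BJ)/def2-SVP, B3LYP/6-31G(d)//B3LYP-D3(BJ)/def2-SVP moves the barrier, counted from the reactant at its lowest located minimum, by 0.5 kcal/mol, which counts as about the same, both in electronic energy in the gas phase. Likewise, set against B3LYP-D3(BJ)/def2-SVP, B3LYP-D3(BJ)/6-31G(d)//B3LYP-D3(BJ)/def2-SVP moves the barrier, counted from the reactant at its lowest located minimum, by 0.7 kcal/mol, which counts as about the same, both in electronic energy in the gas phase.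

The path ends with a reaction energy in electronic energy between the minima at the two ends of the path at ωB97M-V/def2-TZVP//B3LYP-D3(BJ)/def2-SVP in the gas phase that comes to 0.1 kcal/mol. The calculation also reports a reaction energy in electronic energy between the minima at the two ends of the path at B3LYP-D3(BJ)/def2-SVP in the gas phase that comes to 0.1 kcal/mol. The two sides show a reaction energy in electronic energy between the separate, relaxed molecules of the two sides at ωB97M-V/def2-TZVP//B3LYP-D3(BJ)/def2-SVP in the gas phase that comes to 0.0 kcal/mol. The blind forecast of 0.0 kcal/mol for the reaction energy in electronic energy between the separate, relaxed molecules of the two sides at ωB97M-V/def2-TZVP//B3LYP-D3(BJ)/def2-SVP in the gas phase was exactly right, which counts as a hit.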